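In `Fc1cc(F)cc([C@H:8]2[CH2:3][C:1](C(F)(F)F)=[N:2]2)c1>>Fc1cc(F)cc(/[CH:8]=[N:2]\[C:1](C(F)(F)F)=[CH2:3])c1`, C3-C8 breaks and no new bond forms between atoms that stand apart in the reactant; in the same step C3-C1 rises to a double bond, N2-C8 rises to a double bond, and C1-N2 drops to a single bond. The reactant is a four-membered ring of C1, N2, C8 and C3, a cyclic imine whose one double bond joins C1 and N2. C1 bears a trifluoromethyl group directly on the imine carbon. C3 is a methylene carbon with two hydrogens, placed between C1 and C8 in the ring. C8, bonded to both N2 and C3, bears one hydrogen and a phenyl ring with two fluorine atoms, both meta to the phenyl carbon attached to C8. N2 carries no substituent beyond its two ring bonds. The product is an open chain of the four former ring atoms, in the order C3, C1, N2, C8, with a double bond at each end. C3 is now a terminal methylene end, and C8 is now an imine carbon, drawn with its new carbon-nitrogen double bond in the (Z) form.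

The numbers of 40 reactions of our own computing, each, as drawn, a four-electron ring opening of a 1-azetine, stand together on a card (a summary in numbers, counted over reactions of one class) of this reaction's class; without exception they start from a 1-azetine with a trifluoromethyl group at position 2 and a group at position 4; for each the path counted is the one that forms the new carbon-nitrogen double bond in the (Z) form. Electronic energies throughout, at ωB97M-V/def2-TZVP//B3LYP-D3(BJ)/def2-SVP in the gas phase; barriers are measured from the minimum at the reactant end of the path. 39.2 kcal/mol is the card's median barrier, and 36.0 kcal/mol to 41.2 kcal/mol holds eight of ten of its barriers. For a member left out, the estimate by the others' median lies 1.6 kcal/mol from its calculated barrier on the mean; it comes within two kcal/mol for 72% of the members. The estimate for this reaction is 39.2 kcal/mol: the median of the members beside it. The calculation on this reaction itself puts the barrier at 39.4 kcal/mol. The range of eight in ten of the card's barriers has this one inside it. By 0.2 kcal/mol the estimate is too low: a miss smaller than the card's mean error, 1.6 kcal/mol. At the saddle point, C3-C8: between 2.13 Å and 2.16 Å in eight of ten of the card's reactions, 2.15 Å by the card's estimate, 2.15 Å in the calculation.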